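`C=[C:3]1[C:8](C)=[N:2][NH:7]1`

Student: How far does the barrier for opening this small ring move when the level of theory is changed?

Tutor: Let us begin with the bonds. N7-C3 breaks, and it is the only bond that is lost outright. C8-C3 rises to a double bond, C8-N2 drops to a single bond, and N7-N2 rises to a double bond. You can read all of this off the labelled reaction, `C=[C:3]1[C:8](C)=[N:2][NH:7]1>>[H]/[N:7]=[N:2]\[C:8](C)=[C:3]=C`. The reactant `C=[C:3]1[NH:7][N:2]=[C:8]1C` is a ring of four atoms as drawn: C3, which carries a methylene group outside the ring, C8, which carries a methyl group, then N2, then N7 with its hydrogen. Once the ring is open, C3 holds two double bonds, one to the methylene carbon and one to C8, while N7 and N2 are a doubly bonded pair attached to C8. That open chain is the product `[H]/[N:7]=[N:2]\[C:8](C)=[C:3]=C`. At the saddle point the reacting atoms C3, C8, N2 and N7 form a ring of four atoms.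

The saddle point and the minima on both sides of it were optimised at B3LYP-D3(BJ)/def2-SVP in the gas phase. Every other level is a single point on those same structures. That leaves us with plain questions. Which way does the barrier go when the level is changed, and by how much? What does the dispersion term do to it?

Before any energy, the convention: what follows is electronic energy at B3LYP-D3(BJ)/def2-SVP in the gas phase wherever nothing else is named, with each barrier counted from the minimum at the reactant end of the path.

Take the dispersion term to start with, staying with one basis set: at B3LYP-D3(BJ)/def2-SVP, in electronic energy, the D3(BJ) dispersion term moves the barrier, counted from the minimum at the reactant end of the path, by 0.5 kcal/mol, which counts as about the same. Next comes a change of level on the same structures: in electronic energy in the gas phase, the change from B3LYP-D3(BJ)/def2-SVP to M06-2X/def2-TZVP//B3LYP-D3(BJ)/def2-SVP raises the barrier, counted from the minimum at the reactant end of the path, by 3.8 kcal/mol. For the remaining level, in electronic energy in the gas phase, the change from B3LYP-D3(BJ)/def2-SVP to ωB97M-V/def2-TZVP//B3LYP-D3(BJ)/def2-SVP raises the barrier, counted from the minimum at the reactant end of the path, by 3.1 kcal/mol.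

Now you can look at the heights themselves, in the same order of levels. For this ring opening, keeping the structures of the saddle point and of the minima on both sides as B3LYP-D3(BJ)/def2-SVP gave them, the barrier in electronic energy above the minimum at the reactant end of the path in the gas phase is 47.4 kcal/mol at B3LYP-D3(BJ)/def2-SVP, 47.8 kcal/mol at B3LYP/def2-SVP, 51.2 kcal/mol at M06-2X/def2-TZVP and 50.5 kcal/mol at ωB97M-V/def2-TZVP.

You may also ask where the open chain lies relative to the ring. The geometry's own level yields a 12.6 kcal/mol reaction energy in electronic energy between the minima at the two ends of the path at B3LYP-D3(BJ)/def2-SVP in the gas phase. With the dispersion term left out, the calculation finds a 12.8 kcal/mol reaction energy in electronic energy between the minima at the two ends of the path at B3LYP/def2-SVP//B3LYP-D3(BJ)/def2-SVP in the gas phase. The third level in our order has a 12.9 kcal/mol reaction energy in electronic energy between the minima at the two ends of the path at M06-2X/def2-TZVP//B3LYP-D3(BJ)/def2-SVP in the gas phase. The fourth returns a 14.4 kcal/mol reaction energy in electronic energy between the minima at the two ends of the path at ωB97M-V/def2-TZVP//B3LYP-D3(BJ)/def2-SVP in the gas phase.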